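The reactant `[H]/N=C(/[CH:6]=[CH:7]/[NH2:9])[C:5](=[O:2])O` is an open chain. C5 is the carbon of a carboxylic acid group: it carries the carbonyl oxygen O2 and a hydroxyl group, and it is bonded to an imine carbon. That same imine carbon carries the alkene carbon C6, which is doubly bonded to C7, and C7 bears the amino nitrogen N9 with the hydrogen H9. With labels the reaction reads `[H]/N=C([C:5](O)=[O:2])/[CH:6]=[CH:7]/[NH2:9]>>[H]/N=C1\[C:5](O)([OH:2])[CH:6]1/[CH:7]=[N:9]/[H]`. In the product `[H]/N=C1/[CH:6](/[CH:7]=[N:9]/[H])[C:5]1(O)[OH:2]` the bond C5-C6 forms, and C5, C6 and the imine carbon make up a ring of three carbon atoms. The bond O2-H9 forms and the bond N9-H9 breaks, so C5 ends with two hydroxyl groups. C6-C7 drops to a single bond, N9-C7 rises to a double bond, and C5-O2 drops to a single bond. The six reacting atoms C5, C6, C7, N9, H9 and O2 form a ring at the transition state.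

The forecaster reasoned that N9 pushes electron density through C7 into C6, so that C6 should attack the acid carbon C5. The forecaster judged the small ring with its two hydroxyl groups a poor exchange for the acid group, so the product should lie high above the reactant and the transition state should be late. The forecaster expected the carbon-carbon closure to go first, with charge expected to build on O2 and N9. Only then, the forecaster thought, would H9 move across. Within that transfer the stretching of N9-H9 was expected to come before the making of O2-H9. Because closure and proton shift were expected in sequence, the forecaster pictured a path in two stages. The forecaster argued that the new ring, the lost conjugation and the long way of the proton should all add to the barrier.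

For everything that comes now, what follows is electronic energy at B3LYP-D3(BJ)/def2-SVP in the gas phase wherever nothing else is named, with each barrier counted from the minimum at the reactant end of the path; by bond order is meant the Wiberg bond order in the IAO basis. A point near the start of the stretch shows where the carbon atoms and the hydrogen stand: at 25% of the stretch of the path in which the bonds change the electronic energy at B3LYP-D3(BJ)/def2-SVP in the gas phase is 51.2 kcal/mol above the minimum at the reactant end of the path, with C5-C6 at 2.18 Å (bond order 0.09), O2-H9 at 1.83 Å (0.06), N9-H9 at 1.02 Å (0.84). The next thing to look at is the place of H9 between its two partners. On the sequence of the two bonds to hydrogen: the blind forecast that N9-H9 would change before O2-H9 along the path does not hold: along the path N9-H9 and O2-H9 change together. On the shape of the path: the forecast that the path would run in two stages does not hold: along the path the bonds change in one stage. As for the top of the path, the transition state lies at 69% of the stretch of the path in which the bonds change. On its position: the blind forecast that the transition state would be late holds: judged by how far the bond changes have come, the transition state is late. For the climb to that point the calculation gives a barrier of 75.5 kcal/mol in electronic energy above the minimum at the reactant end of the path at B3LYP-D3(BJ)/def2-SVP in the gas phase. A second level, applied to the same geometries, gives a barrier of 76.2 kcal/mol in electronic energy above the minimum at the reactant end of the path at ωB97M-V/def2-TZVP//B3LYP-D3(BJ)/def2-SVP in the gas phase. On the height: the blind forecast of 55.0 kcal/mol for the barrier in electronic energy above the minimum at the reactant end of the path at B3LYP-D3(BJ)/def2-SVP in the gas phase came out 20.5 kcal/mol too low. What remains is the far end of the stretch, where the three-membered ring and the new hydroxyl group can be inspected: at 100% of the stretch of the path in which the bonds change the electronic energy at B3LYP-D3(BJ)/def2-SVP in the gas phase is 70.4 kcal/mol above the minimum at the reactant end of the path, with C5-C6 at 1.78 Å (bond order 0.70), O2-H9 at 1.00 Å (0.72), N9-H9 at 1.73 Å (0.14).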